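`COC(=O)[N:8]=[N+:1]=[N-:4].CC(C)O[CH:3]=[CH2:6]`

The ester group sits on N8 of `COC(=O)[N:8]=[N+:1]=[N-:4]`, at one end of a chain of three nitrogens. N1 stands in the middle of that chain with no substituent, and N4 at the far end is bare as well. In `CC(C)O[CH:3]=[CH2:6]` the isopropoxy oxygen sits on C3, which also carries one hydrogen, and C6 is a methylene end joined to C3 by the double bond. The two ends of the nitrogen chain can meet the two carbons in two ways.

One path, named substituted carbon at terminal nitrogen, makes N8-C6 and N4-C3, as drawn in `COC(=O)[N:8]=[N+:1]=[N-:4].CC(C)O[CH:3]=[CH2:6]>>COC(=O)[N:8]1[N:1]=[N:4][C@@H:3](OC(C)C)[CH2:6]1`. The other, named substituted carbon at substituted nitrogen, makes N8-C3 and N4-C6 and leads to `COC(=O)[N:8]1[N:1]=[N:4][CH2:6][C@H:3]1OC(C)C`. Two bonds form on each path, and each product holds a ring of five atoms. On both paths C3-C6 and N8-N1 drop to single bonds. The drawn products differ in one respect: the carbon bearing the isopropoxy oxygen is bonded to N4 on one path and to N8 on the other.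

From the structures alone the forecaster reasoned that the ester group would pull electron density out of the nitrogen chain. It reasoned that the isopropoxy oxygen would push electron density onto C6. The forecaster thought that N4 would be the electrophilic end of the chain. It argued that the nucleophilic C6 should reach N4 first. Positive charge developing at C3 would then be stabilized by the adjacent oxygen, and N8 would close onto that carbon with its lone pair. The opposite pairing was thought to mismatch both polarities. The forecaster expected that the substituted carbon at substituted nitrogen path would have the lower barrier, and it guessed a figure for the gap between the two paths.

Unless something else is named, an energy here is an electronic energy at ωB97M-V/def2-TZVP on geometries from B3LYP-D3(BJ)/def2-SVP in the gas phase and a barrier is counted from the separated molecules. The blind forecast that the substituted carbon at substituted nitrogen path would have the lower barrier holds: the barrier in electronic energy above the separated molecules at ωB97M-V/def2-TZVP//B3LYP-D3(BJ)/def2-SVP in the gas phase on the substituted carbon at substituted nitrogen path, 15.9 kcal/mol, is lower than that on the substituted carbon at terminal nitrogen path, 23.8 kcal/mol. On the size of the separation, the blind forecast of 4.0 kcal/mol for the gap by which the substituted carbon at substituted nitrogen path would lie below the other, both barriers taken in electronic energy above the separated molecules at ωB97M-V/def2-TZVP//B3LYP-D3(BJ)/def2-SVP in the gas phase, came out 3.9 kcal/mol too small.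

The saddle points themselves come next. At each of them the reacting atoms form a ring of five atoms: N8, N1, N4, C3 and C6. Bond orders are Wiberg bond orders in the IAO basis and charges are IAO charges, at B3LYP-D3(BJ)/def2-SVP. The calculation places the two new bonds at 2.11 Å for N8-C6 and 2.19 Å for N4-C3 at the transition state of the substituted carbon at terminal nitrogen path. The rival saddle point shows 2.35 Å for N8-C3 and 2.03 Å for N4-C6 at the transition state of the substituted carbon at substituted nitrogen path. At the transition state of the substituted carbon at substituted nitrogen path, N8-C3 is less advanced than N4-C6. For the position along the reaction coordinate, the transition state is early in both paths.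

How far apart do the two barriers lie? Set side by side, the barrier in electronic energy above the separated molecules at ωB97M-V/def2-TZVP//B3LYP-D3(BJ)/def2-SVP in the gas phase of the substituted carbon at substituted nitrogen path lies 7.9 kcal/mol below that of the substituted carbon at terminal nitrogen path. The substituted carbon at substituted nitrogen path is favoured over the substituted carbon at terminal nitrogen path, of the paths computed. The same pair of saddle points has a second set of barriers: the barrier in electronic energy above the separated molecules at B3LYP-D3(BJ)/def2-SVP in the gas phase on the substituted carbon at substituted nitrogen path, 8.2 kcal/mol, is lower than that on the substituted carbon at terminal nitrogen path, 16.2 kcal/mol. The two ring products can be compared as well: the reaction energy in electronic energy between the separate, relaxed molecules of the two sides at ωB97M-V/def2-TZVP//B3LYP-D3(BJ)/def2-SVP in the gas phase on the substituted carbon at terminal nitrogen path, -29.8 kcal/mol, is higher than that on the substituted carbon at substituted nitrogen path, -32.2 kcal/mol.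

How is charge spread over the reacting atoms at the two saddle points? The two carbons show C6 with a charge of -0.26 e at the transition state of the substituted carbon at terminal nitrogen path and C3 with a charge of 0.06 e. On the rival path they show C6 with a charge of -0.32 e at the transition state of the substituted carbon at substituted nitrogen path and C3 with a charge of 0.14 e. At the bare end of the nitrogen chain, the charge on N4 at the transition state of the substituted carbon at substituted nitrogen path, -0.12 e, is more positive than that at the transition state of the substituted carbon at terminal nitrogen path, -0.17 e. At the end bearing the ester group, the charge on N8 at the transition state of the substituted carbon at terminal nitrogen path, -0.21 e, is more positive than that at the transition state of the substituted carbon at substituted nitrogen path, -0.29 e.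

Does the charge on N8 at the transition state go along with the barrier here?

In this pair the lower barrier in electronic energy above the separated molecules at ωB97M-V/def2-TZVP//B3LYP-D3(BJ)/def2-SVP in the gas phase goes with the more negative charge on N8 at the transition state.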